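The bonds to be made and broken stand in the labelled reaction `C/[CH:7]=[CH:2]\N=[C:5](\N)[N:8](C)C>>C[CH:7]([CH:2]1N=[C:5]1N)[N:8](C)C`: C5-C2 and N8-C7 form, and N8-C5 breaks. This step is classed by the bonds that change in it: a carbon-carbon bond forms, a carbon-nitrogen bond forms, a carbon-nitrogen bond breaks and a carbon-carbon double bond becomes a single bond; the other members are steps that start from one molecule, taken from two public data sets and computed anew, that share this pattern. Of a structure only the changing bonds, and which of them have an atom in common, decide on membership; 10 non-hydrogen atoms is the largest member's size. The reactant is an open chain with two double bonds, C2-C7 between carbon atoms and a second one between C5 and an unlabelled nitrogen. C7 carries a methyl group and one hydrogen. C2 carries one hydrogen and is singly bonded to the unlabelled nitrogen, which links it to C5. C5 bears an amino group and N8, the nitrogen of a dimethylamino group. C2 and C5 are both bonded to the same nitrogen, and the new bond C5-C2 connects them directly. The dimethylamino group passes from C5 to C7, where N8 becomes attached to the carbon that carries the methyl group. C2-C7 drops to a single bond. At the saddle point the reacting atoms form a ring of four atoms. The product contains a new ring of three atoms, made up of C2, C5 and the unlabelled nitrogen, with the carbon-nitrogen double bond inside it. In this product C5 bears the amino group and a ring bond to C2, while C7 now bears the dimethylamino group. Counted from the minimum at the reactant end of the path: electronic energies, gas phase, geometries from B3LYP-D3(BJ)/def2-SVP throughout. Between B3LYP-D3(BJ)/def2-SVP and ωB97M-V/def2-TZVP this step's barrier moves by -2.7 kcal/mol: from 90.8 kcal/mol to 88.1 kcal/mol. Among the 182 steps of its class computed alike the median move is -1.7 kcal/mol; between -3.8 kcal/mol and +2.4 kcal/mol lie eight of ten: this step lies inside that span. Here the allowance outweighs the class's median move, -1.7 kcal/mol; the barrier at ωB97M-V/def2-TZVP of a next step computed alike is estimated by its barrier at B3LYP-D3(BJ)/def2-SVP with the class's median added, give or take 4.1 kcal/mol: the sum lay that near in eight of ten or more of the steps counted. Taken as it is, this step's barrier at B3LYP-D3(BJ)/def2-SVP misses the one at ωB97M-V/def2-TZVP by 2.7 kcal/mol; once the median is added the distance is 1.0 kcal/mol (the sum: 89.1 kcal/mol): within the allowance. This step is itself among the 182 steps counted.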